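`CO/[CH:4]=[CH:9]/[CH:7]=[CH:2]/COC/[CH:3]=[CH:1]/OC`

Start with the ends. C4 carries a methoxy group, and so does C1. C2 and C3 carry the tether: a methylene, an oxygen and a second methylene link C2 to C3 in one chain. C4, C9, C7 and C2 make up the pair of conjugated double bonds, and C1 and C3 make up the lone double bond at the other end of the tether. As drawn: `CO/[CH:4]=[CH:9]/[CH:7]=[CH:2]/COC/[CH:3]=[CH:1]/OC>>CO[C@H:4]1[CH:9]=[CH:7][C@H:2]2COC[C@H:3]2[C@@H:1]1OC`.

As drawn, from left to right, this step is an intramolecular Diels-Alder reaction.

Two bonds form, C4-C1 and C2-C3. C9-C7 rises to a double bond, while C4-C9, C7-C2 and C1-C3 each drop to a single bond. The product carries a six-membered ring fused to a five-membered ring that holds the oxygen, and the two carbons with methoxy groups are now neighbours. The saddle point is cis: the two rings meet at a reacting carbon-carbon bond, and the ring fusion there is cis.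

Note for later: the saddle point and the minima on both sides were optimised at B3LYP-D3(BJ)/def2-SVP, and every other level here is a single point on those geometries. How high is the barrier at the geometry's own level? What do the other levels give for this same saddle point? And how far does each stand from the geometry's own level?

Barriers are counted from the reactant at its lowest located minimum; unless something else is named they are given in electronic energy, in the gas phase, at B3LYP-D3(BJ)/def2-SVP. The starting number is a 28.1 kcal/mol barrier in electronic energy above the reactant at its lowest located minimum at B3LYP-D3(BJ)/def2-SVP in the gas phase. Next comes a 35.3 kcal/mol barrier in electronic energy above the reactant at its lowest located minimum at B3LYP/def2-SVP//B3LYP-D3(BJ)/def2-SVP in the gas phase. The same basis set with another functional carries a 26.3 kcal/mol barrier in electronic energy above the reactant at its lowest located minimum at PBE0-D3(BJ)/def2-SVP//B3LYP-D3(BJ)/def2-SVP in the gas phase. Keep that functional, change the basis set, and the calculation has a 27.5 kcal/mol barrier in electronic energy above the reactant at its lowest located minimum at PBE0-D3(BJ)/def2-TZVP//B3LYP-D3(BJ)/def2-SVP in the gas phase. The last single point brings a 33.9 kcal/mol barrier in electronic energy above the reactant at its lowest located minimum at ωB97X-D/def2-TZVP//B3LYP-D3(BJ)/def2-SVP in the gas phase.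

Now the reaction energies, in the same order of levels. The geometry's own level yields a -27.3 kcal/mol reaction energy in electronic energy between the separate, relaxed molecules of the two sides at B3LYP-D3(BJ)/def2-SVP in the gas phase. Next comes a -21.4 kcal/mol reaction energy in electronic energy between the separate, relaxed molecules of the two sides at B3LYP/def2-SVP//B3LYP-D3(BJ)/def2-SVP in the gas phase. The following single point has a -36.2 kcal/mol reaction energy in electronic energy between the separate, relaxed molecules of the two sides at PBE0-D3(BJ)/def2-SVP//B3LYP-D3(BJ)/def2-SVP in the gas phase. After it stands a -33.0 kcal/mol reaction energy in electronic energy between the separate, relaxed molecules of the two sides at PBE0-D3(BJ)/def2-TZVP//B3LYP-D3(BJ)/def2-SVP in the gas phase. The last level yields a -31.0 kcal/mol reaction energy in electronic energy between the separate, relaxed molecules of the two sides at ωB97X-D/def2-TZVP//B3LYP-D3(BJ)/def2-SVP in the gas phase.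

Back to the barrier, level by level against the geometry's own. Take the first single point: going from B3LYP-D3(BJ)/def2-SVP to B3LYP/def2-SVP//B3LYP-D3(BJ)/def2-SVP, in electronic energy in the gas phase, raises the barrier, counted from the reactant at its lowest located minimum, by 7.3 kcal/mol. For the second, going from B3LYP-D3(BJ)/def2-SVP to PBE0-D3(BJ)/def2-SVP//B3LYP-D3(BJ)/def2-SVP, in electronic energy in the gas phase, lowers the barrier, counted from the reactant at its lowest located minimum, by 1.8 kcal/mol. For the third, going from B3LYP-D3(BJ)/def2-SVP to PBE0-D3(BJ)/def2-TZVP//B3LYP-D3(BJ)/def2-SVP, in electronic energy in the gas phase, moves the barrier, counted from the reactant at its lowest located minimum, by 0.5 kcal/mol, which counts as about the same. And for the last, going from B3LYP-D3(BJ)/def2-SVP to ωB97X-D/def2-TZVP//B3LYP-D3(BJ)/def2-SVP, in electronic energy in the gas phase, raises the barrier, counted from the reactant at its lowest located minimum, by 5.8 kcal/mol.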